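`C[C:6](/[CH:9]=[C:5](/Oc1ccccc1)[CH:3]=[CH2:7])=[C:8]=O`

At what separation of the ketene carbon C8 and the methylene end C7 does this open chain reach its saddle point? The step as drawn is `C[C:6](/[CH:9]=[C:5](/Oc1ccccc1)[CH:3]=[CH2:7])=[C:8]=O>>C[C:6]1=[CH:9][C:5](Oc2ccccc2)=[CH:3][CH2:7][C:8]1=O`. As drawn, from left to right, this step is a six-electron ring closure of a dienylketene to a cyclohexa-2,4-dienone.

In the reactant, C8 carries the oxygen and is doubly bonded to C6, which bears the methyl group. C6 is joined to C9, C9 is doubly bonded to C5, and C5 bears the phenoxy group. C5 is joined to C3, and C3 is doubly bonded to the methylene carbon C7. The new bond is C8-C7, and no bond breaks. The product holds a six-membered ring. In the drawing, C6-C9 rises to a double bond and C5-C3 rises to a double bond, whereas C8-C6, C9-C5 and C3-C7 each drops to a single bond. How far has each of these changes gone at the transition state, and what charges do the two closing carbons carry?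

In what follows, by bond order is meant the Wiberg bond order in the IAO basis, by charge the IAO charge, at B3LYP-D3(BJ)/def2-SVP. The optimised saddle point has a C8-C7 distance of 2.24 Å at the transition state, set against a C8-C7 distance of 1.53 Å at the product end of the path. The new bond appears as C8-C7 with a bond order of 0.27 at the transition state, and C8-C7 has made 26% of its change in bond order. The bonds that end up double show C6-C9 with a bond order of 1.26 and C5-C3 with a bond order of 1.23. The bonds that end up single show C8-C6 with a bond order of 1.44, C9-C5 with a bond order of 1.51 and C3-C7 with a bond order of 1.61. The closing pair starts as C8 with a charge of 0.43 e at the reactant end of the path and C7 with a charge of -0.28 e. At the saddle point the same pair appears as C8 with a charge of 0.38 e at the transition state and C7 with a charge of -0.32 e.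

Where on the path does this structure lie? Along the path the bonds change in one stage, and the saddle point is early.

How high is the climb to this point? Energies are given in electronic energy at ωB97M-V/def2-TZVP//B3LYP-D3(BJ)/def2-SVP in the gas phase, unless something else is named, and a barrier is counted from the minimum at the reactant end of the path. The calculation gives an 11.4 kcal/mol barrier in electronic energy above the minimum at the reactant end of the path at ωB97M-V/def2-TZVP//B3LYP-D3(BJ)/def2-SVP in the gas phase. What does a surrounding medium do to the barrier? Going from the gas phase to the SMD (solvation model based on density) continuum model of acetonitrile at B3LYP-D3(BJ)/def2-SVP, in electronic energy, moves the barrier, counted from the minimum at the reactant end of the path, by 0.6 kcal/mol, which counts as about the same. Where does the step end? The ring closure comes with a reaction energy of -34.5 kcal/mol in electronic energy between the minima at the two ends of the path at ωB97M-V/def2-TZVP//B3LYP-D3(BJ)/def2-SVP in the gas phase.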